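`CO[C:10]1=[CH:1][C@H:2]2[O:7][C:4](=O)[C@@H:3]1[C:8](Br)=[C:6]2C>>CO[c:10]1[cH:1][cH:2][c:6](C)[c:8](Br)[cH:3]1.O=[C:4]=[O:7]`

`CO[C:10]1=[CH:1][C@H:2]2[O:7][C:4](=O)[C@@H:3]1[C:8](OC)=[C:6]2C>>CO[c:10]1[cH:1][cH:2][c:6](C)[c:8](OC)[cH:3]1.O=[C:4]=[O:7]`

The two reactions drawn here belong to one class: read from left to right, each is a retro-Diels-Alder loss of carbon dioxide from the bicyclic adduct of a 2-pyrone and an alkyne.

Both members share one core: a six-membered carbon ring, C1, C2, C6, C8, C3 and C10, bridged across C2 and C3 by a two-atom lactone link made of O7 and C4. The drawn ring has two double bonds, one between C1 and C10 and one between C6 and C8. C2 and C3 are the bridgeheads, each with one hydrogen, and C4 is the lactone carbonyl carbon. C10 carries a methoxy group and C6 a methyl group in both members. Two bonds break, C3-C4 and C2-O7, and no bond forms between atoms that were apart. O7-C4 rises to a double bond, and the link leaves as carbon dioxide. The six-membered carbon ring remains as a benzene ring, with C1, C2 and C3 each keeping one hydrogen and every substituent staying on its carbon. The one change is on C8: the bromo member has a bromine atom there, the methoxy member a further methoxy group. C8 belongs to neither breaking bond. It is bonded directly to C3, an atom that loses a bond.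

No structure is optimised anew for the other kind of energy: geometries and harmonic frequencies are those of B3LYP-D3(BJ)/def2-SVP; either member's barrier starts from the reactant at its lowest located minimum; the level and the medium stay the same throughout: B3LYP-D3(BJ)/def2-SVP, in the gas phase; which barrier is the lower is said only for gaps over 1.0 kcal/mol; a free energy here means 298.15 K and an ideal gas at 1 atm for every molecule.

The barriers in electronic energy are 13.7 kcal/mol for the bromo member and 9.8 kcal/mol for the methoxy member: the two lie 3.9 kcal/mol apart, and the methoxy member has the lower barrier.

The bromo member's barrier stands at 11.7 kcal/mol and the methoxy member's at 8.3 kcal/mol in free energy, a gap of 3.4 kcal/mol with the methoxy member as the lower.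

The barriers move by -2.0 kcal/mol for the bromo member and by -1.5 kcal/mol for the methoxy member between electronic energy and free energy; taken as the methoxy member's barrier less the bromo member's, the gap is -3.9 kcal/mol in electronic energy and -3.4 kcal/mol in free energy, a move of 0.5 kcal/mol.

Among 329 counted pairs that 247 reactions of the class form, a single barrier moves by a median of 1.9 kcal/mol, the gap of a pair by a median of 0.2 kcal/mol, signs left aside; eight of ten gaps stay within 0.4 kcal/mol; the order that is called in electronic energy, in 129 pairs, stands in free energy in 103, is turned round in none and is too close to call in 26; this pair is one of those counted.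

With a further pair of the class in view, the gap in electronic energy carries over to free energy as it is, within 0.4 kcal/mol in eight cases of ten; a single barrier is another matter: its median move, 1.9 kcal/mol, is at least twice the gap's, 0.2 kcal/mol; none of these numbers says how accurate the harmonic treatment is.

Here the gap moves by 0.5 kcal/mol, which is beyond the allowance of 0.4 kcal/mol; and the order stands: the lower barrier is the methoxy member's in electronic energy and in free energy.

How often such an estimate holds was counted on some computed cases of the class; for further cases it may hold less often.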